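How can one saddle point carry several barriers, and which number do I quote for this step?

Good question, and the way in is through the structures. Two bonds have to break in `CC(=O)O[C:3]1=[CH:2][CH2:8][S:6](=O)(=O)[C:1]1(C)C>>CC(=O)O[C:3]([CH:2]=[CH2:8])=[C:1](C)C.O=[S:6]=O`: C8-S6 and C1-S6. Among the carbons, C8-C2 rises to a double bond, C3-C1 rises to a double bond, and C2-C3 drops to a single bond. The reactant is a five-membered ring with one sulfur atom in it, two methyl groups on one ring carbon and an acetoxy group on another. Once both carbon-sulfur bonds are gone, the sulfur leaves with its two oxygen atoms, and the four ring carbons remain as an open chain. As drawn, from left to right, this step is a cheletropic loss of sulfur dioxide from a 3-sulfolene to a diene.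

That much the drawing tells us. It leaves three questions open. How high does the saddle point stand? From which point is that height counted? And how does the number move when the same structures are handed to another method?

Before any energy, we have to fix what we are counting. The setting, unless another is named: electronic energy, ωB97M-V/def2-TZVP//B3LYP-D3(BJ)/def2-SVP, the gas phase, with a barrier measured from the reactant at its lowest located minimum. For this saddle point the calculation finds a barrier of 34.3 kcal/mol at ωB97M-V/def2-TZVP//B3LYP-D3(BJ)/def2-SVP in the gas phase, in electronic energy, above the reactant at its lowest located minimum.

Now to the starting point. Here one molecule goes in. The path does have a minimum at its reactant end, and that minimum is a starting point of its own. Counted from there, the same saddle point carries a barrier of 33.3 kcal/mol at ωB97M-V/def2-TZVP//B3LYP-D3(BJ)/def2-SVP in the gas phase, in electronic energy, above the minimum at the reactant end of the path.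

Next, keep the geometries and change the method of energy. One set of structures, the saddle point and the minima on both sides as optimised at B3LYP-D3(BJ)/def2-SVP, gives a barrier in electronic energy above the reactant at its lowest located minimum in the gas phase of 20.7 kcal/mol at B3LYP-D3(BJ)/def2-SVP, 23.5 kcal/mol at B3LYP/6-31G(d), 23.0 kcal/mol at B3LYP-D3(BJ)/6-31G(d), 29.9 kcal/mol at ωB97X-D/def2-SVP and 34.3 kcal/mol at ωB97M-V/def2-TZVP. Each alternative can also be read as a shift against the level that produced the geometries. Begin with the first shift: in electronic energy in the gas phase, the change from B3LYP-D3(BJ)/def2-SVP to B3LYP/6-31G(d)//B3LYP-D3(BJ)/def2-SVP raises the barrier, counted from the reactant at its lowest located minimum, by 2.8 kcal/mol. Next in line, in electronic energy in the gas phase, the change from B3LYP-D3(BJ)/def2-SVP to B3LYP-D3(BJ)/6-31G(d)//B3LYP-D3(BJ)/def2-SVP raises the barrier, counted from the reactant at its lowest located minimum, by 2.3 kcal/mol. And for the third, in electronic energy in the gas phase, the change from B3LYP-D3(BJ)/def2-SVP to ωB97X-D/def2-SVP//B3LYP-D3(BJ)/def2-SVP raises the barrier, counted from the reactant at its lowest located minimum, by 9.2 kcal/mol.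

For this saddle point, then, each number comes with its starting point and its level attached. Last, where does the step lead? The step has a reaction energy of 11.0 kcal/mol at ωB97M-V/def2-TZVP//B3LYP-D3(BJ)/def2-SVP in the gas phase, in electronic energy, between the minima at the two ends of the path. It also has a reaction energy of -0.4 kcal/mol at B3LYP-D3(BJ)/def2-SVP in the gas phase, in electronic energy, between the minima at the two ends of the path.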